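In the reactant `C[CH2:7][C:4](C)([C:2]#[C:8]O)[OH:6]`, C4 carries four groups: a methyl group, the hydroxyl group of O6, an ethyl group attached through its methylene carbon C7, and C2. C2 is joined to C8 by a triple bond, and C8 bears a hydroxyl group of its own. The product is drawn as `[H]/[O+]=[C-:8]/[C:2]([CH2:7]C)=[C:4](/C)[OH:6]`. The ethyl group now stands on C2, while the methyl group and O6 remain on C4. C8 carries a negative formal charge, and its oxygen, still bearing hydrogen, carries a positive one.

Reading one structure against the other, the ethyl group has moved from C4 to the neighbouring C2. One bond forms and one breaks: C7-C2 forms, and C4-C7 breaks. In the same step, C2-C8 drops to a single bond, and C4-C2 rises to a double bond, as does the bond from C8 to its oxygen.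

The saddle point and the minima on both sides were optimised at B3LYP-D3(BJ)/def2-SVP in the gas phase, and every other level here is a single point on those structures. In the optimised saddle point, three of the five labelled atoms form a ring, and a bond that changes lies outside it. This discussion does not ask which level is right, and it concerns this one saddle point alone. How high is the saddle point? How far does its height differ from level to level? And where do the two ends of the path stand relative to each other?

Energies are needed from here on, and unless something else is named, an energy here is an electronic energy at B3LYP-D3(BJ)/def2-SVP in the gas phase, and a barrier is counted from the minimum at the reactant end of the path. One level differs from the geometry's own by the dispersion term alone. At B3LYP-D3(BJ)/def2-SVP, in electronic energy, the D3(BJ) dispersion term moves the barrier, counted from the minimum at the reactant end of the path, by 0.6 kcal/mol, which counts as about the same. In electronic energy in the gas phase, the change from B3LYP-D3(BJ)/def2-SVP to M06-2X/def2-TZVP//B3LYP-D3(BJ)/def2-SVP raises the barrier, counted from the minimum at the reactant end of the path, by 4.5 kcal/mol. Next, in electronic energy in the gas phase, the change from B3LYP-D3(BJ)/def2-SVP to ωB97M-V/def2-TZVP//B3LYP-D3(BJ)/def2-SVP raises the barrier, counted from the minimum at the reactant end of the path, by 2.1 kcal/mol.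

What, then, are the barriers themselves? The migration of the ethyl group faces a barrier in electronic energy above the minimum at the reactant end of the path at B3LYP-D3(BJ)/def2-SVP in the gas phase that comes to 55.9 kcal/mol. The first single point shows a barrier in electronic energy above the minimum at the reactant end of the path at B3LYP/def2-SVP//B3LYP-D3(BJ)/def2-SVP in the gas phase that comes to 56.5 kcal/mol. The next one returns a barrier in electronic energy above the minimum at the reactant end of the path at M06-2X/def2-TZVP//B3LYP-D3(BJ)/def2-SVP in the gas phase that comes to 60.4 kcal/mol. The remaining one has a barrier in electronic energy above the minimum at the reactant end of the path at ωB97M-V/def2-TZVP//B3LYP-D3(BJ)/def2-SVP in the gas phase that comes to 58.0 kcal/mol.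

Now the two ends of the path, with the levels in the same order. For the step as a whole, the calculation arrives at a -7.2 kcal/mol reaction energy in electronic energy between the minima at the two ends of the path at B3LYP-D3(BJ)/def2-SVP in the gas phase. The first single point yields a -6.8 kcal/mol reaction energy in electronic energy between the minima at the two ends of the path at B3LYP/def2-SVP//B3LYP-D3(BJ)/def2-SVP in the gas phase. Next comes a 2.2 kcal/mol reaction energy in electronic energy between the minima at the two ends of the path at M06-2X/def2-TZVP//B3LYP-D3(BJ)/def2-SVP in the gas phase. The last of the four is a -2.5 kcal/mol reaction energy in electronic energy between the minima at the two ends of the path at ωB97M-V/def2-TZVP//B3LYP-D3(BJ)/def2-SVP in the gas phase.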